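Which bonds have to be made and broken in `O=[N+]([O-])c1ccc(/[CH:4]=[CH:7]\[O:1][CH2:5][C:8]#[CH:3])cc1>>O=[N+]([O-])c1ccc([C@H:4]([CH:3]=[C:8]=[CH2:5])[CH:7]=[O:1])cc1`?

The bond to be made is C4-C3, and the bond to be broken is O1-C5. The step drawn here, read from left to right, is a propargyl Claisen-type [3,3]-sigmatropic rearrangement to an allene. Let us read the reactant along its chain. A benzene ring carries a nitro group and, in the para position to it, the carbon C4. C4 bears one hydrogen and is double-bonded to C7. C7 bears one hydrogen and the oxygen O1, and as drawn the benzene ring and O1 stand cis across that double bond. O1 is an ether oxygen, and its other neighbour is the methylene carbon C5. C5 is joined to C8, and C8 is triple-bonded to the terminal carbon C3, which bears one hydrogen. The atoms C4, C7, O1, C5, C8 and C3 thus lie in one unbranched chain, with C4 and C3 at its two ends and O1-C5 at its middle.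

Four further bonds change their order. C7-O1 rises to a double bond, and C4-C7 drops to a single bond. C5-C8 rises to a double bond, and C8-C3 drops from triple to double. At the saddle point the reacting atoms form a ring of six atoms. The nitro group and the benzene ring stand outside that ring, and none of their bonds changes.

New in the product is the link between C4 and C3. C4 now bears its hydrogen, the benzene ring, an aldehyde group made of C7 and O1, and an allene unit running through C3 and C8 to a methylene end at C5. With these four different groups C4 is a stereocentre, drawn with one configuration.

Both barriers count from the reactant at its lowest located minimum, at B3LYP-D3(BJ)/def2-SVP in the gas phase, with geometries and harmonic frequencies of that level; in this class one molecule passes through the saddle point. Added here is the change in zero-point energy, the energy that a molecule's vibrations keep even at absolute zero. The barrier goes from 28.3 kcal/mol in electronic energy to 26.3 kcal/mol with zero-point energy: by -2.0 kcal/mol. 177 reactions of the class are counted: their median correction is -1.8 kcal/mol, and four of five run from -2.0 kcal/mol to -1.1 kcal/mol. A margin of 0.7 kcal/mol around the electronic barrier less 1.8 kcal/mol took in at least four in five of these reactions: keep it for a further reaction. Here: 26.5 kcal/mol with the median correction, 26.3 kcal/mol by the calculation: 0.2 kcal/mol apart, inside the margin.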